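What the forecaster could see was the pair of reactants, the product, the bonds that change, the level, the medium and the question asked; what it could not see was any number of the calculation. The drawing is `C=C/C=C/[c:9]1o[cH:7][cH:8][cH:5]1.c1coc(C[CH:3]=[O:4])n1>>C=C/C=C/[C@:9]12O[C@H:7]([CH:8]=[CH:5]1)[C@@H:3](Cc1ncco1)[O:4]2`. The step drawn here, read from left to right, is a hetero-Diels-Alder reaction of a diene with a heterodienophile. Partner A is `C=C/C=C/[c:9]1[cH:5][cH:8][cH:7]o1`, which bears C5, C7, C8 and C9, and partner B is `[O:4]=[CH:3]Cc1ncco1`, which bears C3 and O4.

In partner A the furan ring has C9 and C7 as the two carbons bonded to the ring oxygen, with C8 and C5 between them on the other side of the ring. C9 carries the dienyl chain and C7 carries a hydrogen. Partner B is an aldehyde, with C3 doubly bonded to O4, and a methylene group links C3 to an oxazole ring. C7-C3 and C9-O4 are the two bonds that form. In the drawing, C3-O4 drops to a single bond, C8-C5 rises to a double bond, and C7-C8 and C5-C9 drop to single bonds. In the product, C9 bears the dienyl chain, the ring oxygen, O4 and C5, while C3 bears O4, C7, a hydrogen and the methylene group. At the transition state the reacting atoms form a ring of six atoms, on an exo path.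

From the structures alone, the ring of partner A would have to surrender its stabilization. The forecaster reasoned that the aldehyde of partner B should be a weak dienophile with no group to pull electron density from the diene. It reasoned that both partners would give up translational and rotational freedom. It concluded that the free-energy barrier would carry an entropic penalty on top of the enthalpic one.

For the bonds, the dienyl chain on C9 should stabilize positive or radical character at that carbon. The forecaster inferred that the bond to C9 would trail. It argued that C3 should be the more electrophilic end of the dienophile and that C7 should be the more nucleophilic terminus of the diene. One would expect C7-C3 to form first, and the forecaster pictured C9-O4 as still long at the transition state. The forecaster assumed that the adduct would be close to thermoneutral or uphill in free energy. It reasoned that the transition state should then be neither very early nor fully late. The forecaster concluded that the transition state would be central overall, with one bond well advanced and the other barely begun.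

The calculation takes these questions in turn, starting with the height of the climb. Unless something else is named, barriers are counted from the separated molecules and given in free energy (harmonic, 1 atm), in the gas phase, at PBE0-D3(BJ)/def2-TZVP//B3LYP-D3(BJ)/def2-SVP. Keeping the structures of the saddle point and of the minima on both sides as B3LYP-D3(BJ)/def2-SVP gave them, the barrier in free energy (harmonic, 1 atm) above the separated molecules in the gas phase is 37.0 kcal/mol at B3LYP-D3(BJ)/def2-SVP, 40.8 kcal/mol at M06-2X/def2-TZVP, 37.9 kcal/mol at ωB97X-D/def2-SVP, 40.9 kcal/mol at ωB97X-D/def2-TZVP and 36.1 kcal/mol at PBE0-D3(BJ)/def2-TZVP. The blind forecast of 38.0 kcal/mol for the barrier in free energy (harmonic, 1 atm) above the separated molecules at PBE0-D3(BJ)/def2-TZVP//B3LYP-D3(BJ)/def2-SVP in the gas phase turned out 1.9 kcal/mol too high, which counts as a hit.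

A continuum medium comes next, first the polar solvent and then the nonpolar one. Going from the gas phase to the SMD (solvation model based on density) continuum model of acetonitrile at B3LYP-D3(BJ)/def2-SVP, in electronic energy, moves the barrier, counted from the separated molecules, by 0.4 kcal/mol: the two values count as about the same. Going from the gas phase to the SMD (solvation model based on density) continuum model of toluene at B3LYP-D3(BJ)/def2-SVP, in electronic energy, moves the barrier, counted from the separated molecules, by 0.6 kcal/mol: the two values count as about the same.

The saddle point itself has a single imaginary frequency of 363i cm-1. The motion at that point involves both new bonds: of the stretching of the two forming bonds in the imaginary mode, C7-C3 makes up 48%, and of the stretching of the two forming bonds in the imaginary mode, C9-O4 makes up 52%. For the carbon-carbon bond, the product has C7-C3 measuring 1.57 Å at the product end of the path, and the saddle point has C7-C3 measuring 1.76 Å at the transition state. The forecast of 2.05 Å for C7-C3 turned out 0.29 Å too long. For the carbon-oxygen bond, the product has C9-O4 measuring 1.47 Å at the product end of the path, and the saddle point has C9-O4 measuring 2.06 Å at the transition state. The forecast of 2.38 Å for C9-O4 turned out 0.32 Å too long.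

The bond orders are of Wiberg's kind, in the IAO basis and the charges are IAO charges, at B3LYP-D3(BJ)/def2-SVP. The bond order of C7-C3 at the transition state, 0.69, is larger than that of C9-O4, 0.33. The aldehyde unit at this point has a bond order of 1.29 for C3-O4 at the transition state. Around the former furan ring the structure shows a bond order of 1.68 for C8-C5, a bond order of 1.13 for C7-C8 and a bond order of 1.17 for C5-C9.

Charge also passes between the molecules: partner A has given up 0.35 e of charge at the transition state, and partner B has taken up 0.35 e of charge at the transition state. The oxygen of the aldehyde shows O4 with a charge of -0.36 e at the reactant end of the path and O4 with a charge of -0.52 e at the transition state.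

The last question is the look of the transition state. Along the path the bonds change in one stage, and along the path C7-C3 changes before C9-O4. C7-C3 has made 73% of its change in bond order at the transition state, and C9-O4 has made 37% of its change in bond order. The two forming bonds have made 55% of their change in bond order on average. The blind forecast that the transition state would be central holds: the transition state is central.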